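Let us begin with what stands on the board: `C[CH2:4][OH:7].C/[N:5]=[CH:3]/CC1OCCO1>>C[CH:4]=[O:7].C[NH:5][CH2:3]CC1OCCO1`. On the left, C4 carries a methyl group, the oxygen O7 with its hydrogen H7, and the hydrogen H4. In the partner, N5 carries a methyl group and a double bond to C3, and C3 carries a methylene group that leads on to a ring. That ring is five-membered and holds two oxygens. Now we read across the arrow. H4-C3 forms and H7-N5 forms, while H4-C4 breaks and O7-H7 breaks. C4-O7 rises to a double bond and C3-N5 drops to a single bond.

As drawn, from left to right, this step is an uncatalysed transfer of two hydrogens from an alcohol to an imine.

How high is the barrier of this step, and what do we mean when we quote one number for it? We need a convention to start from: unless something else is named, barriers are counted from the separated molecules and given in electronic energy, in the gas phase, at ωB97M-V/def2-TZVP//B3LYP-D3(BJ)/def2-SVP. The calculation finds a barrier that comes to 30.3 kcal/mol above the separated molecules, in electronic energy at ωB97M-V/def2-TZVP//B3LYP-D3(BJ)/def2-SVP in the gas phase.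

Our two partners also meet as a complex, and the minimum at the reactant end of the path is a starting point of its own. What does the height of the saddle point become from there? That same saddle point carries a barrier that comes to 40.7 kcal/mol above the complex of the two partners, in electronic energy at ωB97M-V/def2-TZVP//B3LYP-D3(BJ)/def2-SVP in the gas phase.

Now we step over to the level on which the structures themselves were optimised, and ask how far apart the two zeros lie there. Counted from the complex of the two partners the barrier in electronic energy at B3LYP-D3(BJ)/def2-SVP in the gas phase is 16.3 kcal/mol higher than counted from the separated molecules. One caution: in a basis of this size each partner borrows the other's basis functions once the two are close, which lowers the complex and the transition state by a few kcal/mol against the separated molecules (basis-set superposition).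

Next we hold the geometries still. What does each of the other levels make of one and the same set of structures? On the geometries optimised at B3LYP-D3(BJ)/def2-SVP, the saddle point's and those of the minima on both sides, the barrier in electronic energy above the separated molecules in the gas phase comes to 19.2 kcal/mol at B3LYP-D3(BJ)/def2-SVP, 30.2 kcal/mol at M06-2X/def2-TZVP, 17.8 kcal/mol at PBE0-D3(BJ)/def2-SVP, 28.1 kcal/mol at ωB97X-D/def2-TZVP and 30.3 kcal/mol at ωB97M-V/def2-TZVP.

We take the shifts one at a time. From B3LYP-D3(BJ)/def2-SVP to M06-2X/def2-TZVP//B3LYP-D3(BJ)/def2-SVP the barrier, counted from the separated molecules, rises by 11.0 kcal/mol; both barriers are in electronic energy in the gas phase. Next in line, from B3LYP-D3(BJ)/def2-SVP to ωB97X-D/def2-TZVP//B3LYP-D3(BJ)/def2-SVP the barrier, counted from the separated molecules, rises by 8.9 kcal/mol; both barriers are in electronic energy in the gas phase. For the remaining one, from B3LYP-D3(BJ)/def2-SVP to PBE0-D3(BJ)/def2-SVP//B3LYP-D3(BJ)/def2-SVP the barrier, counted from the separated molecules, falls by 1.4 kcal/mol; both barriers are in electronic energy in the gas phase.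

Where does the step lead, once the hydrogens have moved across? The path ends with a reaction energy of 5.4 kcal/mol between the minima at the two ends of the path, in electronic energy at B3LYP-D3(BJ)/def2-SVP in the gas phase. We also have a reaction energy of 3.7 kcal/mol between the minima at the two ends of the path, in electronic energy at ωB97M-V/def2-TZVP//B3LYP-D3(BJ)/def2-SVP in the gas phase.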